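I start with what is drawn for the methyl member: `C[C:9]1=[CH:1][CH:4]=[CH:8]C1.FC[CH:5]=[O:7]>>C[C@@:9]12C[C@@H:8]([CH:4]=[CH:1]1)[C@@H:5](CF)[O:7]2`. The diene `C[C:9]1=[CH:1][CH:4]=[CH:8]C1` has a methyl group on C9. C9 is one end of the diene and C8 is the other. C8 carries no group beyond its hydrogen. The aldehyde `[O:7]=[CH:5]CF` has a fluoromethyl group on C5. Two bonds form: C8-C5 and C9-O7. C5-O7 drops to a single bond. C1-C9 and C8-C4 drop to single bonds, and C4-C1 rises to a double bond.

Now the one change. The second diene, `COC(=O)[C:9]1=[CH:1][CH:4]=[CH:8]C1`, has a methoxycarbonyl group on C9 in place of the methyl group. The varied group sits on an atom that gains a bond, the carbon that takes O7.

The forecaster reasoned that the reaction would run on electron flow from the diene into the carbonyl. It expected the methyl group to enrich the diene. It reasoned that the ester group would withdraw electron density from the diene. The forecaster argued that the ester group would also lose its conjugation with the diene on the way to the transition state. The forecaster concluded that the methyl member should have the lower barrier. It guessed a size for the gap as well.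

Here the level is ωB97M-V/def2-TZVP//B3LYP-D3(BJ)/def2-SVP in the gas phase, energies are told in electronic energy and a barrier is measured from the separated molecules, save where something else is named. The blind forecast that the methyl member would have the lower barrier holds: the barrier in electronic energy above the separated molecules at ωB97M-V/def2-TZVP//B3LYP-D3(BJ)/def2-SVP in the gas phase for the methyl member, 13.2 kcal/mol, is lower than that for the methoxycarbonyl member, 19.2 kcal/mol. The blind forecast of 2.5 kcal/mol for the gap by which the methyl member would lie below the other, both barriers taken in electronic energy above the separated molecules at ωB97M-V/def2-TZVP//B3LYP-D3(BJ)/def2-SVP in the gas phase, came out 3.5 kcal/mol too small. Going from methyl to methoxycarbonyl, the barrier in electronic energy above the separated molecules at ωB97M-V/def2-TZVP//B3LYP-D3(BJ)/def2-SVP in the gas phase of the methoxycarbonyl member lies 6.0 kcal/mol above that of the methyl member.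

Now I look inside each transition state. The bond orders are of Wiberg's kind, in the IAO basis and the charges are IAO charges, at B3LYP-D3(BJ)/def2-SVP. The group stands on C9. I ask about C9-O7 next. At the transition state of the methyl member, C9-O7 is less advanced than C8-C5. I check the pair again in the other member: at the transition state of the methoxycarbonyl member, C8-C5 is further along than C9-O7. The two members are about the same in the share of its change in bond order that C8-C5 has made, the share of its change in bond order that C9-O7 has made, the charge on C8 and the charge on C5, all at the transition state.

I go on to the changed carbon itself. The charge on C9 at the transition state of the methoxycarbonyl member, 0.09 e, is more negative than that at the transition state of the methyl member, 0.16 e. At its partner atom, the calculation has -0.50 e on O7 at the transition state of the methyl member and -0.48 e on O7 at the transition state of the methoxycarbonyl member.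

Where on the path do these saddle points stand? The transition state is central in both members.

Where does the step end? The reaction energy in electronic energy between the separate, relaxed molecules of the two sides at ωB97M-V/def2-TZVP//B3LYP-D3(BJ)/def2-SVP in the gas phase for the methyl member, -17.0 kcal/mol, is lower than that for the methoxycarbonyl member, -9.7 kcal/mol.

One more check on the barriers. The barrier in electronic energy above the separated molecules at B3LYP-D3(BJ)/def2-SVP in the gas phase for the methoxycarbonyl member, 15.5 kcal/mol, is higher than that for the methyl member, 9.2 kcal/mol.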